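Let us start with what the forecaster could see and what it could not. It had the structures, the list of bonds that change, the level and the medium, and it had no number from the calculation. Look at the reaction yourself: `C1O[C@@:4]12[C:6](=[O:8])[O:3][CH2:9]2>>[O+:8]#[C-:6].C1O[C@H:4]1[CH:9]=[O:3]`.

What do you see on the left? C4 is a spiro carbon shared by two rings: a three-membered ring holding one oxygen, and a four-membered ring made of C4, C6, O3 and C9. C6 carries the carbonyl oxygen O8, and C9 carries H9. On the right, C6 and O8 have departed as carbon monoxide, the former H9 sits on C4, and C9 is an aldehyde carbon. So C4-H9 forms, C6-C4, C6-O3 and C9-H9 break, O3-C9 rises to a double bond, and O8-C6 rises to a triple bond.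

How would you estimate the cost from that alone? The forecaster reasoned that C6 must lose both its neighbours in the same event. It thought a hydrogen shift inside such an extrusion would be geometrically awkward. It argued that the oxygen of the small ring would withdraw density from C4 and would give C4 no help in taking up the hydrogen. The forecaster concluded that the barrier should stand above those of simple ring-opening steps. The forecaster expected the hydrogen to sit roughly midway between C9 and C4, since neither carbon would have a strong preference to hold it until the carbon monoxide was largely detached. It expected C9-H9 to be somewhat longer than C4-H9, because the developing aldehyde at C9 should push the hydrogen away. The forecaster pictured the carbon monoxide well on its way out and the hydrogen roughly half transferred, and it concluded that the transition state should be central.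

How high, then, is the climb? One convention comes ahead of the figures: what follows is electronic energy at M06-2X/def2-TZVP on geometries from B3LYP-D3(BJ)/def2-SVP in the gas phase wherever nothing else is named, with each barrier counted from the minimum at the reactant end of the path. In the calculation, on the geometries optimised at B3LYP-D3(BJ)/def2-SVP, the saddle point's and those of the minima on both sides, the barrier in electronic energy above the minimum at the reactant end of the path in the gas phase comes to 77.0 kcal/mol at B3LYP-D3(BJ)/def2-SVP, 75.9 kcal/mol at ωB97M-V/def2-TZVP and 77.5 kcal/mol at M06-2X/def2-TZVP. The blind forecast of 60.0 kcal/mol for the barrier in electronic energy above the minimum at the reactant end of the path at M06-2X/def2-TZVP//B3LYP-D3(BJ)/def2-SVP in the gas phase was 17.5 kcal/mol too low.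

What of the overall balance? The step comes out with a reaction energy in electronic energy between the minima at the two ends of the path at M06-2X/def2-TZVP//B3LYP-D3(BJ)/def2-SVP in the gas phase that comes to 3.8 kcal/mol.

Now for the top of the climb itself. The motion across it comes with a single imaginary frequency of 373i cm-1, and of the stretching of the four forming and breaking bonds in the imaginary mode, C4-H9 makes up 69%.

Where does the hydrogen stand at that point? The optimised structure has a C4-H9 distance of 1.70 Å at the transition state. The forecast of 1.33 Å for C4-H9 was 0.37 Å too short.

And the bond that the hydrogen leaves? It starts at a C9-H9 distance of 1.10 Å at the reactant end of the path and comes to a C9-H9 distance of 1.20 Å at the transition state. The forecast of 1.40 Å for C9-H9 was 0.20 Å too long.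

Turn next to C6 and its two ring neighbours. Its bond to C4 runs from a C6-C4 distance of 1.52 Å at the reactant end of the path to a C6-C4 distance of 2.70 Å at the transition state. Its bond to O3 runs from a C6-O3 distance of 1.38 Å at the reactant end of the path to a C6-O3 distance of 2.31 Å at the transition state.

A second convention comes in here: the bond orders are of Wiberg's kind, in the IAO basis and the charges are IAO charges, at B3LYP-D3(BJ)/def2-SVP. C6 itself carries 0.50 e on C6 at the reactant end of the path and 0.14 e on C6 at the transition state. Two other bonds stand at an O8-C6 bond order of 2.43 and an O3-C9 bond order of 1.34.

How far has each breaking or forming bond come? C6-C4 has made 92% of its change in bond order, and C6-O3 has made 85% of its change in bond order. For the hydrogen, C4-H9 has made 23% of its change in bond order, and C9-H9 has made 31% of its change in bond order. Along the path the bonds change in one stage, and along the path C9-H9 and C4-H9 change together. The four forming and breaking bonds have made 58% of their change in bond order on average at the transition state. The blind forecast that the transition state would be central holds: this is a central transition state.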